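`C1CC(/[CH:4]=[CH:7]/[CH2:8][B:9]2OCCO2)C1`

A cyclobutyl ring sits on C4 at one end of a carbon-carbon double bond, and a methylene carrying boron, C8, sits on C7 at the other end. Drawn with its labels, the step is `C1CC(/[CH:4]=[CH:7]/[CH2:8][B:9]2OCCO2)C1>>C1CC([C@H:4]([CH:7]=[CH2:8])[B:9]2OCCO2)C1`. As drawn, from left to right, this step is a 1,3-borotropic shift of an allylboron compound.

Take the reactant `[CH:7](=[CH:4]\C1CCC1)/[CH2:8][B:9]1OCCO1` atom by atom. C4 carries one hydrogen and the cyclobutyl ring, and the double bond joins it to C7. The cyclobutyl ring and C8 stand trans across that double bond. C7 carries one hydrogen and C8. Neither alkene carbon bears an oxygen, a nitrogen or a halogen. C8 is bonded to C7 and to B9, and it carries two hydrogens. B9 has three bonds, one to C8 and two to oxygen, and it bears no fourth group. No atom in the molecule carries a formal charge. The ring around boron has five atoms: boron, two oxygens and two methylene carbons. The cyclobutyl ring has four carbons. As drawn, the cyclobutyl ring and the two oxygens keep all their bonds.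

Four bonds change in this one step. B9-C4 forms. B9-C8 breaks. C8-C7 rises to a double bond. C7-C4 drops to a single bond.

The product `[CH2:8]=[CH:7][C@H:4]([B:9]1OCCO1)C1CCC1` has a new terminal vinyl group on C4, made up of C7 and C8. C4 now bears hydrogen, cyclobutyl, vinyl and boron, four different groups, and so it is a stereocentre, which the reactant lacks.

Gas phase, electronic energies, barriers from the reactant at its lowest located minimum; the geometries come from B3LYP-D3(BJ)/def2-SVP. This step's barrier reads 41.7 kcal/mol at B3LYP-D3(BJ)/def2-SVP and 44.3 kcal/mol at B3LYP-D3(BJ)/def2-TZVP, a move by +2.6 kcal/mol. Among the 87 steps of its class computed alike the median move is +2.2 kcal/mol; between +1.6 kcal/mol and +2.8 kcal/mol lie eight of ten: this step lies inside that span. The barrier at B3LYP-D3(BJ)/def2-SVP with the class's median added came within 0.6 kcal/mol of the barrier at B3LYP-D3(BJ)/def2-TZVP in eight of ten or more of these steps: allow for as much on a next step of the class. On this step itself 41.7 kcal/mol with the median added gives 43.9 kcal/mol, 0.4 kcal/mol from the 44.3 kcal/mol at B3LYP-D3(BJ)/def2-TZVP: within that allowance; with nothing added the two barriers lie 2.6 kcal/mol apart; this step is one of the 87 steps counted.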